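`O=c1o[cH:7][cH:4][cH:5][c:2]1C(F)(F)F.C1CC1[C:3]#[CH:1]>>O=C1O[C@H:7]2[CH:4]=[CH:5][C@:2]1(C(F)(F)F)[CH:1]=[C:3]2C1CC1`

`O=c1o[cH:7][cH:4][cH:5][c:2]1C(F)(F)F.[CH:1]#[CH:3]>>O=C1O[C@H:7]2[CH:4]=[CH:5][C@:2]1(C(F)(F)F)[CH:1]=[CH:3]2`

The two reactions shown share their class: either one, taken from left to right as drawn, is a Diels-Alder reaction of a 2-pyrone with an alkyne.

One group separates the two reactions: C3 of the alkyne carries a cyclopropyl ring in the cyclopropyl member and a hydrogen atom in the hydrogen member. The left-hand side of each member holds two separate molecules: the pyrone, with a trifluoromethyl group on C2, and the alkyne, with a hydrogen atom on C1. The right-hand side of each holds a single bicyclic lactone. In it, C2 and C7 are bridgeheads linked by three bridges: C5 and C4; C1 and C3; and the carbonyl carbon with the ring oxygen. Two bonds are new on the right-hand side: C2-C1 forms and C7-C3 forms. No bond between two atoms is gone; the changes among the existing bonds are changes of bond multiplicity. C1-C3 drops from a triple bond to a double bond. C2-C5 and C4-C7 each drop to a single bond, and C5-C4 rises to a double bond. The changed group stands directly on an atom whose bonds change, on both sides of the reaction. On the left-hand side, C3 is an end of the triple bond C1-C3. On the right-hand side, C3 holds the new bond C7-C3 and the double bond C1-C3. The group also stands next to C1, the alkyne carbon of the new bond C2-C1.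

Which member has the lower, that is the more negative, reaction energy is said only for differences above 1.0 kcal/mol; structures are not part of the comparison: reactants and products are those of B3LYP-D3(BJ)/def2-SVP, and so are the harmonic frequencies; either member's reaction energy is a difference between the separate, relaxed molecules of the two sides: right-hand side less left-hand side; the level B3LYP-D3(BJ)/def2-SVP and the gas phase are common to the four reaction energies; free energy is meant at 298.15 K, with each molecule as an ideal gas at 1 atm; both reactions join two molecules into one; the entropy lost with the free motion of two molecules enters only the free energy, with a plus sign.

In electronic energy the cyclopropyl member shows a reaction energy of -37.8 kcal/mol, the hydrogen member one of -38.8 kcal/mol; the two differ by 1.0 kcal/mol: too close to call.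

The cyclopropyl member's reaction energy in free energy amounts to -19.9 kcal/mol, the hydrogen member's to -22.6 kcal/mol; the hydrogen member's reaction energy is the lower of the two, by 2.7 kcal/mol.

The difference, the hydrogen member's reaction energy less the cyclopropyl member's, is what a formal exchange would cost or give: the hydrogen member's reaction forwards together with the cyclopropyl member's backwards.

From electronic energy to free energy, +17.9 kcal/mol is the shift of the cyclopropyl member's reaction energy and +16.2 kcal/mol that of the hydrogen member's: the difference goes from -1.0 kcal/mol to -2.7 kcal/mol, a change of 1.7 kcal/mol.

For 533 counted pairs from 315 reactions of the class, the median shift of a reaction energy is 17.9 kcal/mol in size, the median change of a difference 0.6 kcal/mol; eight in ten differences change by 1.9 kcal/mol or less; ranking is possible in electronic energy for 414 pairs: in free energy the ranking comes out the same in 359, opposite in 2, too close to call in 53; this pair is one of the pairs counted for the class.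

In the case of one more pair from this class, carry the difference in electronic energy over unchanged; eight times out of ten the difference in free energy lies within 1.9 kcal/mol of that; of the 414 ranked pairs the ranking survives in 359; for a single reaction energy the median shift is 17.9 kcal/mol: at least twice a difference's 0.6 kcal/mol; the 1.9 kcal/mol reflects how the differences scatter, not how accurate the harmonic treatment is.

For this pair the rule is off by 1.7 kcal/mol, a miss within the 1.9 kcal/mol that covers eight pairs in ten; in electronic energy no lower member can be named, while in free energy the hydrogen member lies lower.

How often such an estimate holds was counted on some computed cases of the class; for further cases it may hold less often.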